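`C[C@H:5](C1CCC1)[OH:4].C1C[C:8](=[O:3])C1>>C[C:5](C1CCC1)=[O:4].C1C[CH:8]([OH:3])C1`

`C[C@H:5](c1ccoc1)[OH:4].C1C[C:8](=[O:3])C1>>C[C:5](c1ccoc1)=[O:4].C1C[CH:8]([OH:3])C1`

Taken from left to right as drawn, the one reaction is an uncatalysed transfer of two hydrogens from an alcohol to a carbonyl group and so is the other.

The single change between the two structures is the group on C5: the cyclobutyl member carries a cyclobutyl ring there, and the 3-furyl member carries a furan ring of four carbons and one oxygen, bonded through a ring carbon that is not adjacent to the ring oxygen. On the left-hand side of each reaction stand two molecules: a secondary alcohol, in which C5 bears that group, a methyl group, H5 and the hydroxyl oxygen O4 with its H4, and cyclobutanone, whose carbonyl carbon C8 is double-bonded to O3. On the right-hand side stand the ketone with C5 as its carbonyl carbon, and cyclobutanol. In both reactions the right-hand side has the bonds H5-C8 and H4-O3, which the left-hand side lacks, and the bonds H5-C5 and O4-H4 are gone. C5-O4 rises to a double bond, and C8-O3 drops to a single bond. On each side the changed group sits directly on C5, an atom whose bonds change, and next to O4; on the left-hand side it is also next to H5. C8 and O3 belong to the other molecule.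

The structures of reactants and products were optimised once, in the gas phase, and both media use them; neither the kind of energy nor the level changes: each number is an electronic reaction energy at B3LYP-D3(BJ)/def2-SVP; a difference of 1.0 kcal/mol or less is too close to call; above that, the lower reaction energy is the more negative or less positive one; either member's reaction energy is a difference between the separate, relaxed molecules of the two sides: right-hand side less left-hand side.

For the reaction energy in the gas phase the calculation returns 0.7 kcal/mol for the cyclobutyl member and -2.6 kcal/mol for the 3-furyl member: a difference of 3.3 kcal/mol, and the 3-furyl member lies lower.

The cyclobutyl member's reaction energy in a conductor-like polarizable continuum model of toluene amounts to 0.6 kcal/mol, the 3-furyl member's to -2.8 kcal/mol; the difference comes to 3.4 kcal/mol, and the lower value belongs to the 3-furyl member.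

The difference, the 3-furyl member's reaction energy less the cyclobutyl member's, is what a formal exchange would cost or give: the 3-furyl member's reaction forwards together with the cyclobutyl member's backwards.

On going from the gas phase to the conductor-like model of toluene the reaction energy of the cyclobutyl member shifts by -0.1 kcal/mol, the one of the 3-furyl member by -0.2 kcal/mol; the difference was -3.3 kcal/mol and becomes -3.4 kcal/mol: a change of 0.1 kcal/mol.

The count for this class covers 242 pairs built from 215 reactions: the median shift of a reaction energy is 0.5 kcal/mol in size, the median change of a difference 0.3 kcal/mol; eight in ten differences change by 0.6 kcal/mol or less; of 153 pairs with a lower member in the gas phase, that member is still the lower in the conductor-like model of toluene in 146, the other one in none, and the call is too close in 7; this pair is part of that count.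

For one more pair from the class, take the difference as it stands in the gas phase and use that value in the conductor-like model of toluene: eight pairs out of ten stay within 0.6 kcal/mol; the ranking is kept in 146 of 153 ranked pairs; one reaction energy alone shifts by 0.5 kcal/mol in the median, more than the 0.3 kcal/mol of a difference but short of double; the accuracy of the continuum model is not what these counts test.

This pair's own difference changes by 0.1 kcal/mol between the two settings, within the rule's 0.6 kcal/mol; the ranking is the same both times: the 3-furyl member lies lower in the gas phase and in the conductor-like model of toluene.

How often such an estimate holds was counted on some computed cases of the class; for further cases it may hold less often.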